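`C/[N:4]=[CH:7]/[C:2](F)=[N+:8]=[N-:6]>>C[n:4]1[cH:7][c:2](F)[n:8][n:6]1`

`C/[N:4]=[CH:7]/[C:2](C(F)(F)F)=[N+:8]=[N-:6]>>C[n:4]1[cH:7][c:2](C(F)(F)F)[n:8][n:6]1`

The two reactions drawn here belong to one class: read from left to right, each is a ring closure of an alpha-diazoimine to a 1,2,3-triazole.

A single change separates the two structures: the fluoro member carries a fluorine atom on C2, where the trifluoromethyl member carries a trifluoromethyl group, and every other atom of the two drawings is the same. Each reactant is an open chain. A methyl group stands on the imine nitrogen N4, N4 is double-bonded to C7, C7 bears one hydrogen and is singly bonded to C2, and C2 carries the diazo unit, with N8 as its inner nitrogen and N6 as its terminal one. In both members the reaction is one ring closure: N4-N6 forms. The drawings mark no bond as broken. N4-C7 drops to a single bond. C7-C2 rises to a double bond. C2-N8 drops to a single bond. The changed group sits on C2, an atom that is neither end of N4-N6 and lies one atom away from each end: C7 stands between C2 and N4, N8 between C2 and N6. Each product is a triazole, a five-membered ring of three nitrogen atoms and two carbon atoms. The methyl group stays on N4 and the changed group on C2.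

The zero of both barriers is the reactant at its lowest located minimum; one set of geometries, from B3LYP-D3(BJ)/def2-SVP, serves both levels; every barrier below is an electronic energy in the gas phase; at 1.0 kcal/mol or less a gap counts as too close to call. The fluoro member comes to a barrier of 9.5 kcal/mol at M06-2X/def2-TZVP, the trifluoromethyl member to one of 10.7 kcal/mol; the fluoro member's is the lower by 1.2 kcal/mol. The fluoro member's barrier stands at 7.9 kcal/mol and the trifluoromethyl member's at 8.6 kcal/mol at ωB97M-V/def2-TZVP; at 0.7 kcal/mol apart the two are too close to call. From M06-2X/def2-TZVP to ωB97M-V/def2-TZVP the fluoro member's barrier moves by -1.6 kcal/mol and the trifluoromethyl member's by -2.1 kcal/mol; the gap between the two, counted as the trifluoromethyl member's barrier less the fluoro member's, changes from +1.2 kcal/mol to +0.7 kcal/mol, by 0.5 kcal/mol. For the 31 pairs counted in this class, which 31 reactions make up, barriers move by 2.5 kcal/mol in the median, gaps by 0.5 kcal/mol, each taken without its sign; in eight of ten pairs the gap moves by 0.8 kcal/mol at most; of the 18 pairs whose gap is called at M06-2X/def2-TZVP, the order is kept at ωB97M-V/def2-TZVP by 14, turned round by none and too close to call for 4; this pair is among those counted. Should a further pair of this class come up, the gap at M06-2X/def2-TZVP stands for the gap at ωB97M-V/def2-TZVP, give or take 0.8 kcal/mol in eight cases of ten; a barrier by itself moves by 2.5 kcal/mol in the median, at least twice as far as a gap (0.5 kcal/mol); these numbers leave aside how near either level comes to the truth. The gap of this pair moves by 0.5 kcal/mol, which lies within the 0.8 kcal/mol of eight in ten; and the order that is called at M06-2X/def2-TZVP cannot be called at ωB97M-V/def2-TZVP.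

How often such an estimate holds was counted on some computed cases of the class; for further cases it may hold less often.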